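`[N-:2]=[N+:1]=[O:8].COC[CH:4]=[C:7](C)C>>COC[C@@H:4]1[O:8][N:1]=[N:2][C:7]1(C)C`

`[N-:2]=[N+:1]=[O:8].C[C:7](C)=[CH:4]OC(F)(F)F>>C[C:7]1(C)[N:2]=[N:1][O:8][C@H:4]1OC(F)(F)F`

The two reactions shown share their class: either one, taken from left to right as drawn, is a 1,3-dipolar cycloaddition of nitrous oxide to an alkene.

One group is all that separates the two structures: C4 carries a methoxymethyl group in the methoxymethyl member and a trifluoromethoxy group in the trifluoromethoxy member. On the left-hand side of each reaction stand two molecules: nitrous oxide, with the atom sequence N2, N1, O8, and an alkene with a double bond between C4 and C7. On the right-hand side stands one molecule, built on a five-membered ring that runs C4, O8, N1, N2, C7 and back to C4. In both members two bonds form: O8-C4 and N2-C7. C4-C7 drops to a single bond, and so does O8-N1. The formal charges of nitrous oxide, plus on N1 and minus on N2, are gone on the right-hand side. The changed group sits on C4 on both sides of each reaction, directly on an atom whose bonds change. In the methoxymethyl member a methylene carbon joins it to C4, and the oxygen stands next to that carbon, with a methyl group beyond. In the trifluoromethoxy member the oxygen itself is bonded to C4, and it carries a carbon with three fluorines.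

Two reaction energies within 1.0 kcal/mol of each other are too close to call; otherwise the more negative one is named as the lower; at neither level is a structure relaxed again: reactants and products stand as optimised at B3LYP-D3(BJ)/def2-SVP; neither the kind of energy nor the medium changes: each number is an electronic reaction energy in the gas phase; both reaction energies are defined alike: the difference between the separate, relaxed molecules of the two sides, with the left-hand side subtracted.

For the reaction energy at M06-2X/def2-TZVP the calculation returns -13.3 kcal/mol for the methoxymethyl member and -13.9 kcal/mol for the trifluoromethoxy member: too close to call, the difference being 0.6 kcal/mol.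

The reaction energies at ωB97M-V/def2-TZVP are -15.4 kcal/mol (the methoxymethyl member) and -16.8 kcal/mol (the trifluoromethoxy member): the trifluoromethoxy member is lower in reaction energy by 1.4 kcal/mol.

The difference, the trifluoromethoxy member's reaction energy less the methoxymethyl member's, is what a formal exchange would cost or give: the trifluoromethoxy member's reaction forwards together with the methoxymethyl member's backwards.

As the level changes, the methoxymethyl member's reaction energy shifts by -2.1 kcal/mol, the trifluoromethoxy member's by -2.9 kcal/mol; that takes the difference from -0.6 kcal/mol to -1.4 kcal/mol: a change of 0.8 kcal/mol.

For this class the count runs over 245 pairs, which draw on 216 reactions: by size, reaction energies shift by 2.2 kcal/mol in the median and differences change by 0.2 kcal/mol; eight in ten differences change by no more than 0.5 kcal/mol; a lower member can be named at M06-2X/def2-TZVP in 173 pairs: at ωB97M-V/def2-TZVP the same member is lower in 167, the other in none, and the call is too close in 6; this pair was itself counted for the class.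

If a further pair from the class is to be judged, the difference at M06-2X/def2-TZVP is kept as the estimate at ωB97M-V/def2-TZVP, with 0.5 kcal/mol either way covering eight cases out of ten; the lower member stays the lower in 167 of 173 pairs that can be ranked; a difference changes by 0.2 kcal/mol in the median, a reaction energy on its own shifts by 2.2 kcal/mol: at least twice as much; the 0.5 kcal/mol reflects how the differences scatter, not how accurate either level is.

Held against that rule, this pair's difference changes by 0.8 kcal/mol, outside the rule's 0.5 kcal/mol; the call is too close at M06-2X/def2-TZVP; at ωB97M-V/def2-TZVP the lower reaction energy belongs to the trifluoromethoxy member.

How often such an estimate holds was counted on some computed cases of the class; for further cases it may hold less often.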